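Trust the drawing and nothing else yet. On the left stands `CC(=O)[C:1](C)=[N+:4]=[N-:8]`: C1 carries a methyl group and an acetyl group, and it is doubly bonded to N4, which bears a formal plus charge and is doubly bonded to N8, which bears a formal minus charge. Beside it stands `COC[CH:6]=[S:7]`: C6 carries one hydrogen and a methoxymethyl group, whose ether oxygen lies two bonds away from C6, and C6 is doubly bonded to S7. On the right stands `COC[C@H:6]1[N:8]=[N:4][C@@:1](C)(C(C)=O)[S:7]1`.

The step drawn here, read from left to right, is a 1,3-dipolar cycloaddition of a diazo compound to a thiocarbonyl group.

What does the drawing really commit to? Two bonds form, C1-S7 and N8-C6. Which end of the one partner meets which atom of the other? The labels leave no room: C1 meets S7, and N8 meets C6. C1-N4 drops to a single bond, and S7-C6 drops to a single bond. The drawn product holds a ring of five atoms: S7, C1, N4, N8 and C6. And the sulfur? S7 carries no group of its own on the left; on the right it links C1 and C6. Are the formal charges still there on the right? They are gone: N4 and N8 are drawn neutral. Does C1 give up a group? It keeps the methyl group and the acetyl group, and the acetyl carbonyl is drawn alike on both sides. Does the hydrogen on C6 move? It stays on C6 in the drawing.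

Heights and distances need the calculation. Unless something else is named, an energy here is an electronic energy at B3LYP-D3(BJ)/def2-SVP in the gas phase and a barrier is counted from the complex of the two partners. By bond order is meant the Wiberg bond order in the IAO basis.

How far apart are the atoms of C1-S7 and N8-C6 at the opening of the stretch in which they change? Once 1% of the stretch of the path in which the bonds change lies behind, the electronic energy at B3LYP-D3(BJ)/def2-SVP in the gas phase has come to 2.7 kcal/mol above the complex of the two partners; C1-S7 measures 2.89 Å (bond order 0.05), N8-C6 measures 2.73 Å (0.06).

Where, on that stretch, does the transition state lie? The transition state lies at 50% of the stretch of the path in which the bonds change. And what do C1-S7 and N8-C6 show at that point? Once 50% of the stretch of the path in which the bonds change lies behind, the electronic energy at B3LYP-D3(BJ)/def2-SVP in the gas phase has come to 9.8 kcal/mol above the complex of the two partners; C1-S7 measures 2.47 Å (bond order 0.31), N8-C6 measures 2.12 Å (0.38).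

How far have the bond changes come there? Judged by how far the bond changes have come at the transition state, 35% on average (under 40% early, over 60% late), the transition state is early; the per cent of the stretch says where it lies on the way, which is another measure. The path has a single stage.

How high is the climb? The path's own figure is a barrier of 9.8 kcal/mol in electronic energy above the complex of the two partners at B3LYP-D3(BJ)/def2-SVP in the gas phase. Right beside it stands a barrier of 11.7 kcal/mol in electronic energy above the complex of the two partners at ωB97M-V/def2-TZVP//B3LYP-D3(BJ)/def2-SVP in the gas phase.

What remains? The point at 50% of the stretch of the path in which the bonds change is not the path's end: its energy stands 27.9 kcal/mol above the minimum at the product end of the path. For the whole step the calculation finds a reaction energy that comes to -18.1 kcal/mol in electronic energy between the minima at the two ends of the path at B3LYP-D3(BJ)/def2-SVP in the gas phase. For steps of this kind the more reliable ωB97M-V/def2-TZVP puts the reaction energy about 8 kcal/mol lower than B3LYP-D3(BJ)/def2-SVP does, which would make it about -26 kcal/mol for this step.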